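The tert-butyl member is `CC(C)(C)/[CH:3]=[CH:4]\[CH2:5][N:6]=[N+:7]=[N-:8]>>CC(C)(C)[C@H:3]([CH:4]=[CH2:5])[N:8]=[N+:7]=[N-:6]`, and the phenyl member is `c1ccc(/[CH:3]=[CH:4]\[CH2:5][N:6]=[N+:7]=[N-:8])cc1>>c1ccc([C@H:3]([N:8]=[N+:7]=[N-:6])[CH:4]=[CH2:5])cc1`. The pair shown is made of two reactions of a single class: each time, from left to right as drawn, a [3,3]-sigmatropic shift of an allylic azide (Winstein rearrangement).

The tert-butyl member and the phenyl member share the same working part: a three-carbon allyl chain, C3, C4 and C5, carrying an azide whose nitrogens are N6, N7 and N8. On the left-hand side of each, the azide is attached to C5 through N6, C5 is a methylene, and C3 and C4 are the two alkene carbons, drawn cis. On the right-hand side the azide is attached to C3 through N8, the other terminal nitrogen, and the chain ends in a vinyl group with C5 as its methylene end. The right-hand side has a new single bond, N8-C3, and N6-C5 is lost. C5-C4 rises to a double bond, and C4-C3 drops to a single bond. The one changed group is the substituent on C3: tert-butyl in one member, phenyl in the other. On the left-hand side it sits on C3, an atom whose bonds change, with C4 and C5 between it and N6. On the right-hand side it sits on that same atom, now the carbon holding N8 and the vinyl group, and C3 is a stereocentre as drawn.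

The four reaction energies are electronic energies, computed for the gas phase; at neither level is a structure relaxed again: reactants and products stand as optimised at B3LYP-D3(BJ)/def2-SVP; one definition serves both members: right-hand side less left-hand side, taken between the reactant and the product, each at its lowest located minimum; lower means further towards the negative; at 1.0 kcal/mol or less apart, two reaction energies are too close to call. The reaction energies at B3LYP/def2-SVP are -2.6 kcal/mol (the tert-butyl member) and 2.3 kcal/mol (the phenyl member); the difference comes to 4.9 kcal/mol, and the lower value belongs to the tert-butyl member. Taken at B3LYP-D3(BJ)/def2-SVP, the reaction energy is -3.2 kcal/mol in the tert-butyl member's case and 1.9 kcal/mol in the phenyl member's; the two differ by 5.1 kcal/mol, with the tert-butyl member the lower. The difference, the phenyl member's reaction energy less the tert-butyl member's, is itself a reaction energy: that of a formal exchange, the phenyl member's reaction run forwards and the tert-butyl member's run backwards. The tert-butyl member's reaction energy shifts by -0.6 kcal/mol between B3LYP/def2-SVP and B3LYP-D3(BJ)/def2-SVP; the phenyl member's shifts by -0.4 kcal/mol; the difference reads +4.9 kcal/mol at B3LYP/def2-SVP and +5.1 kcal/mol at B3LYP-D3(BJ)/def2-SVP and so changes by 0.2 kcal/mol. For 107 counted pairs from 83 reactions of the class, signs aside, the median is 0.6 kcal/mol for a reaction energy's shift and 0.4 kcal/mol for a difference's change, and 0.9 kcal/mol bounds the change in eight pairs out of ten; a lower member can be named at B3LYP/def2-SVP in 82 pairs: at B3LYP-D3(BJ)/def2-SVP the same member is lower in 78, the other in 1, and the call is too close in 3; the pairs counted for the class include this pair. Given a further pair from this class, the difference at B3LYP/def2-SVP serves as the estimate at B3LYP-D3(BJ)/def2-SVP, to within 0.9 kcal/mol eight times out of ten; in 78 of the 82 ranked pairs the lower member stays the same; one reaction energy alone shifts by 0.6 kcal/mol in the median, more than the 0.4 kcal/mol of a difference but short of double; the accuracy of either level is not what these counts test. Carried over unchanged, this pair's difference would be off by 0.2 kcal/mol, within the 0.9 kcal/mol allowed; the ranking is the same both times: the tert-butyl member lies lower at B3LYP/def2-SVP and at B3LYP-D3(BJ)/def2-SVP.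

How often such an estimate holds was counted on some computed cases of the class; for further cases it may hold less often.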